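Which bonds have to be made and broken, named by their atom labels, in `FC(F)(F)[C:9]1=[C:6](F)[C:10](=[O:7])[C:3](=[O:2])[O:5]1>>[O+:2]#[C-:3].FC(F)(F)[C:9](=[O:5])[C:6](F)=[C:10]=[O:7]`? The step drawn here, read from left to right, is a loss of carbon monoxide from a furan-2,3-dione to an alpha-oxoketene.

What is the starting molecule? It is a five-membered ring of C9, C6, C10, C3 and O5, with O5 as its one ring oxygen. C9 and C6 are joined by the ring double bond. C10 carries O7 as a carbonyl oxygen and C3 carries O2 in the same way, and these two carbonyl carbons are adjacent in the ring.

What sits at the reacting atoms? C9 bears the trifluoromethyl group and is bonded to O5. C6 bears one fluorine. C10 and C3 bear nothing beyond their carbonyl oxygens and their ring neighbours.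

Which bonds break? Two do, O5-C3 and C3-C10, and both are ring bonds. C3 is the atom common to them, and it departs with O2 as one small molecule.

Which bonds are made? None joins atoms that are unbonded in the reactant: what remains are changes of order. O5-C9 rises to a double bond. C6-C9 drops to a single bond. C10-C6 rises to a double bond.

What comes out? Two open molecules. One is carbon monoxide, with C3 triply bonded to O2, a formal negative charge on C3 and a formal positive charge on O2. The other is a chain in which C10 stands doubly bonded to both C6 and O7, while C9 is a ketone carbon bearing O5 and the trifluoromethyl group, and C6 keeps its fluorine.

Both barriers are electronic energies in the gas phase, counted from the reactant at its lowest located minimum, on geometries from B3LYP-D3(BJ)/def2-SVP. This step's barrier is 28.7 kcal/mol at M06-2X/def2-TZVP and 28.1 kcal/mol at ωB97M-V/def2-TZVP: it moves by -0.6 kcal/mol. In its class, 219 steps computed alike, the same change comes to -1.0 kcal/mol in the median and to between -1.5 kcal/mol and -0.4 kcal/mol in eight of ten: this step lies inside that span. The barrier at M06-2X/def2-TZVP with the class's median added came within 0.6 kcal/mol of the barrier at ωB97M-V/def2-TZVP in eight of ten or more of these steps: allow for as much on a next step of the class. For this step too the sum came within the allowance: 27.7 kcal/mol, 0.4 kcal/mol from its barrier at ωB97M-V/def2-TZVP.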